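Two bonds have to form in `C1CC([N+:4]#[C-:9])C1.CO[c:7]1[n:11][n:5][c:3](OC)[n:10][n:8]1>>CO[C@@:7]12[C:9](=[N:4]C3CCC3)[C@@:3](OC)([N:5]=[N:11]1)[N:10]=[N:8]2`, C9-C7 and C9-C3, and no bond has to break. Both new bonds end on C9, the terminal carbon of the isocyanide. C9 is bonded to N4, and N4 to the cyclobutane ring. C7 and C3 stand opposite each other in the six-membered ring of the tetrazine, and each bears a methoxy group. The bonds around them have to change as well: C7-N8, C7-N11, N10-C3 and C3-N5 each drop to a single bond, while N8-N10 and N5-N11 each rise to a double bond. C9-N4 goes from triple to double as drawn. In the product, C9 bridges C7 and C3.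

The step drawn here, read from left to right, is a [4+1] cycloaddition of an isocyanide to a 1,2,4,5-tetrazine.

The saddle point and the minima on both sides were optimised at B3LYP-D3(BJ)/def2-SVP, and each further level here is a single point on those structures. How high is the barrier, on which side of zero does the reaction energy lie, and how far do these two numbers differ from level to level?

The setting, unless another is named: electronic energy, B3LYP-D3(BJ)/def2-SVP, the gas phase, with a barrier measured from the separated molecules. The level of the optimisation gives a barrier of 17.1 kcal/mol at B3LYP-D3(BJ)/def2-SVP in the gas phase, in electronic energy, above the separated molecules. Alongside it the calculation places a 4.0 kcal/mol reaction energy at B3LYP-D3(BJ)/def2-SVP in the gas phase, in electronic energy, between the separate, relaxed molecules of the two sides.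

Take B3LYP/6-31G(d) next, as a single point on the structures above. The saddle point now stands at a barrier of 22.2 kcal/mol at B3LYP/6-31G(d)//B3LYP-D3(BJ)/def2-SVP in the gas phase, in electronic energy, above the separated molecules. For the two sides of the step, the calculation returns a 10.5 kcal/mol reaction energy at B3LYP/6-31G(d)//B3LYP-D3(BJ)/def2-SVP in the gas phase, in electronic energy, between the separate, relaxed molecules of the two sides. Going from B3LYP-D3(BJ)/def2-SVP to B3LYP/6-31G(d)//B3LYP-D3(BJ)/def2-SVP, in electronic energy in the gas phase, raises the barrier, counted from the separated molecules, by 5.1 kcal/mol.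

Then comes B3LYP-D3(BJ)/def2-TZVP, which differs from the level of the optimisation in its basis set alone. This single point yields a barrier of 20.8 kcal/mol at B3LYP-D3(BJ)/def2-TZVP//B3LYP-D3(BJ)/def2-SVP in the gas phase, in electronic energy, above the separated molecules. Beside that barrier stands a 9.5 kcal/mol reaction energy at B3LYP-D3(BJ)/def2-TZVP//B3LYP-D3(BJ)/def2-SVP in the gas phase, in electronic energy, between the separate, relaxed molecules of the two sides. Going from B3LYP-D3(BJ)/def2-SVP to B3LYP-D3(BJ)/def2-TZVP//B3LYP-D3(BJ)/def2-SVP, in electronic energy in the gas phase, raises the barrier, counted from the separated molecules, by 3.7 kcal/mol.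

Two single points remain, PBE0-D3(BJ)/def2-SVP and PBE0-D3(BJ)/def2-TZVP. What does each give for the barrier, and on which side of zero does each reaction energy lie? The first of the pair yields a barrier of 11.2 kcal/mol at PBE0-D3(BJ)/def2-SVP//B3LYP-D3(BJ)/def2-SVP in the gas phase, in electronic energy, above the separated molecules. With it comes a -4.5 kcal/mol reaction energy at PBE0-D3(BJ)/def2-SVP//B3LYP-D3(BJ)/def2-SVP in the gas phase, in electronic energy, between the separate, relaxed molecules of the two sides. Going from B3LYP-D3(BJ)/def2-SVP to PBE0-D3(BJ)/def2-SVP//B3LYP-D3(BJ)/def2-SVP, in electronic energy in the gas phase, lowers the barrier, counted from the separated molecules, by 5.9 kcal/mol. The second of the pair yields a barrier of 14.3 kcal/mol at PBE0-D3(BJ)/def2-TZVP//B3LYP-D3(BJ)/def2-SVP in the gas phase, in electronic energy, above the separated molecules. With it comes a -0.3 kcal/mol reaction energy at PBE0-D3(BJ)/def2-TZVP//B3LYP-D3(BJ)/def2-SVP in the gas phase, in electronic energy, between the separate, relaxed molecules of the two sides. Going from B3LYP-D3(BJ)/def2-SVP to PBE0-D3(BJ)/def2-TZVP//B3LYP-D3(BJ)/def2-SVP, in electronic energy in the gas phase, lowers the barrier, counted from the separated molecules, by 2.8 kcal/mol. Outside that comparison, ωB97M-V/def2-TZVP, which benchmarks usually find more accurate, gives this step a reaction energy of +4.0 kcal/mol on the same geometries. In electronic energy the step is therefore uphill, not downhill. ωB97M-V/def2-TZVP also gives this step a barrier of 21.0 kcal/mol, though there it is not clearly the better level.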